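The forecaster's first thought would go to the silicon atom and to the oxygen of the ketone beside it. The reaction as drawn runs `C[C:9](=[O:7])[C@H:2](C1CCCC1)[SiH3:3]>>C/[C:9]([O:7][SiH3:3])=[CH:2]\C1CCCC1`. The step drawn here, read from left to right, is a 1,3-shift of a silyl group from carbon to oxygen. In the reactant, C2 carries the silyl group, a cyclopentyl ring and one hydrogen, and it is joined to C9, the carbonyl carbon, which also bears a methyl group. In the product, silicon is bonded to O7, and C2 keeps its cyclopentyl ring and its hydrogen. In the same step Si3-C2 breaks and Si3-O7 forms; C9-O7 drops to a single bond and C2-C9 rises to a double bond. Nothing else in the molecule changes its connections. To reach oxygen, silicon must cross from C2 to O7, and C9 lies between them.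

The forecaster pictured silicon bridging C2 and O7 across C9 in a single cyclic arrangement. The forecaster thought that silicon would tolerate such bridging reasonably well. A cyclic transition state of this kind should still cost energy, and the carbonyl pi bond would have to be partly broken on the way up. The forecaster reasoned that a silyl group with only hydrogens on silicon would add no stabilisation to five-coordinate silicon; it reasoned that the oxygen lone pair would be the only help. The cyclopentyl group on C2 should be a mild donor, and the alkene that forms should lower the barrier a little. The forecaster judged these effects together and arrived at one figure for the barrier in free energy. At the transition state Si3-C2 should be stretched well past its normal length. Si3-O7 should at that point still be clearly longer than in the product. The forecaster assumed that silicon would stand almost symmetrically between C2 and O7. The forecaster concluded that the transition state would be central and neither early nor late.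

The calculation takes these questions in turn. What follows is free energy (low modes after Grimme, 1 atm) at B3LYP-D3(BJ)/def2-SVP in the gas phase wherever nothing else is named, with each barrier counted from the reactant at its lowest located minimum. The path has a single stage. For the step as a whole the calculation finds a reaction energy in free energy (low modes after Grimme, 1 atm) between the separate, relaxed molecules of the two sides at B3LYP-D3(BJ)/def2-SVP in the gas phase that comes to -5.7 kcal/mol. The climb comes out as a barrier of 29.7 kcal/mol in free energy (low modes after Grimme, 1 atm) above the reactant at its lowest located minimum at B3LYP-D3(BJ)/def2-SVP in the gas phase. The blind forecast of 30.0 kcal/mol for the barrier in free energy (low modes after Grimme, 1 atm) above the reactant at its lowest located minimum at B3LYP-D3(BJ)/def2-SVP in the gas phase was 0.3 kcal/mol too high, which counts as a hit.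

The computed path opens with Si3-C2 measuring 1.91 Å at the reactant end of the path. Next comes Si3-C2 measuring 2.24 Å at the transition state; the forecast of 2.35 Å for Si3-C2 was 0.11 Å too long, which counts as a hit. In the product silicon is bound to oxygen with Si3-O7 measuring 1.68 Å at the product end of the path. Back at the transition state, the optimised structure has Si3-O7 measuring 1.92 Å at the transition state; the forecast of 1.95 Å for Si3-O7 was 0.03 Å too long, which counts as a hit.

The charges are IAO charges and the bond orders are of Wiberg's kind, in the IAO basis. The silicon bonds in the optimised structure carry a bond order of 0.45 for Si3-O7 at the transition state and a bond order of 0.41 for Si3-C2. Around C9 stand a bond order of 1.35 for C2-C9 and a bond order of 1.36 for C9-O7. The charges include 0.61 e on Si3 at the reactant end of the path and 0.75 e on Si3 at the transition state. For oxygen the pair is -0.41 e on O7 at the reactant end of the path and -0.51 e on O7 at the transition state. For carbon the pair is -0.40 e on C2 at the reactant end of the path and -0.35 e on C2 at the transition state. How far the bonds have come is the next question. Si3-O7 has made 55% of its change in bond order, and Si3-C2 has made 54% of its change in bond order. On average the two forming and breaking bonds stand at 54% of their change in bond order, with a synchronicity of 0.99 at the transition state. The blind forecast that the transition state would be central holds: the transition state is central.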